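The groups at the reacting atoms can be read from the reaction as drawn: `C[N-:9][N+:3]#[C:4]C(F)(F)F.C1CC[C:1](=[O:5])C1>>C[N:9]1[N:3]=[C:4](C(F)(F)F)[O:5][C:1]12CCCC2`. The step drawn here, read from left to right, is a 1,3-dipolar cycloaddition of a nitrile imine to a carbonyl group.

The nitrile imine is a chain that runs from N9 through N3 to C4. N9 bears a methyl group and the formal negative charge. N3 bears the formal positive charge and no substituent of its own. C4 bears a trifluoromethyl group. N9-N3 is drawn as a single bond and C4-N3 as a triple bond. The partner is cyclopentanone, `[O:5]=[C:1]1CCCC1`. Its carbonyl carbon C1 is a member of a five-membered carbocycle, stands between two ring methylene groups and holds O5 by a double bond. Neither C1 nor O5 carries a formal charge.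

Two bonds form in this step, one at each end of the chain. C4-O5 joins the carbon that bears the trifluoromethyl group to the carbonyl oxygen. N9-C1 joins the nitrogen that bears the methyl group to the carbonyl carbon. O5-C1 drops to a single bond. C4-N3, triple as drawn in the nitrile imine, is a double bond in the product. At the saddle point the reacting atoms form a ring of five atoms.

New in the product, `C[N:9]1[N:3]=[C:4](C(F)(F)F)[O:5][C:1]12CCCC2`, is a five-membered ring made up of N9, N3, C4, O5 and C1. C1 is now a spiro centre shared with the carbocycle and bears O5, N9 and its two ring methylene groups. C4 keeps the trifluoromethyl group, N9 keeps the methyl group, and the formal charges are gone.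

Electronic energies in the gas phase, barriers from the separated molecules; both levels on geometries from B3LYP-D3(BJ)/def2-SVP. This step's barrier is 11.6 kcal/mol at M06-2X/def2-TZVP and 8.3 kcal/mol at ωB97M-V/def2-TZVP: it moves by -3.3 kcal/mol. That move has a median of -2.0 kcal/mol in its class (39 steps computed alike) and runs from -3.3 kcal/mol to -1.5 kcal/mol in eight of ten: this step lies at the lower edge of that span. A next step of this class computed alike: its barrier at M06-2X/def2-TZVP plus the class's median, give or take 1.3 kcal/mol, is what to expect at ωB97M-V/def2-TZVP: it held in eight of ten or more of these steps. On this step itself 11.6 kcal/mol with the median added gives 9.6 kcal/mol, 1.3 kcal/mol from the 8.3 kcal/mol at ωB97M-V/def2-TZVP: within that allowance; taken as it is, the barrier at M06-2X/def2-TZVP misses that at ωB97M-V/def2-TZVP by 3.3 kcal/mol; this step is one of the 39 steps counted.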